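B: Take `C/[C:9](=[N:1]\c1ccccc1)[N-:3][N+:6]#[C:7]C1OCCO1>>C[c:9]1[n:1](-c2ccccc2)[c:7](C2OCCO2)[n:6][n:3]1`: how much of the new ring exists at the transition state?

A: As drawn, from left to right, this step is a ring closure of an N-imidoyl nitrile imine to a 4H-1,2,4-triazole.

B: Which bonds are involved, and what sits on the reacting atoms?

A: One bond forms, C7-N1. C7 is drawn triply bonded to N6 and carries the ring with two oxygens. N1 is drawn doubly bonded to C9 and carries the phenyl group. C9 carries the methyl group and is drawn singly bonded to N3, the atom with the formal negative charge. The product holds a five-membered ring with three nitrogens.

B: How wide is the gap at the saddle point?

A: The optimised structure has a C7-N1 distance of 2.48 Å at the transition state, beside a C7-N1 distance of 1.38 Å at the product end of the path.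

B: And how far has each bond moved by then?

A: For what comes next, the bond orders are of Wiberg's kind, in the IAO basis and the charges are IAO charges, at B3LYP-D3(BJ)/def2-SVP. C7-N1 has made 10% of its change in bond order at the transition state, with a C7-N1 bond order of 0.17. The neighbouring bonds show an N3-C9 bond order of 1.17, a C7-N6 bond order of 2.26 and a C9-N1 bond order of 1.66.

B: Where does that place the saddle point on the path?

A: This is an early transition state. In the calculation, the path runs in two stages through a single transition state, with no minimum between them.

B: What happens to the charges on the two atoms of the new bond?

A: The calculation has C7 with a charge of 0.00 e at the reactant end of the path, then C7 with a charge of 0.08 e at the transition state. At the other end of the new bond it has N1 with a charge of -0.36 e at the reactant end of the path, then N1 with a charge of -0.34 e at the transition state.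

B: How high is the climb?

A: The level is ωB97M-V/def2-TZVP//B3LYP-D3(BJ)/def2-SVP in the gas phase, the energies are given in electronic energy and a barrier is counted from the minimum at the reactant end of the path, unless something else is named. The ring closure meets a 3.7 kcal/mol barrier at ωB97M-V/def2-TZVP//B3LYP-D3(BJ)/def2-SVP in the gas phase, in electronic energy, above the minimum at the reactant end of the path.

B: And with a continuum around the molecule?

A: At B3LYP-D3(BJ)/def2-SVP, in electronic energy, the SMD (solvation model based on density) continuum model of acetonitrile in place of the gas phase moves the barrier, counted from the minimum at the reactant end of the path, by 0.5 kcal/mol: the two values count as about the same.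

B: Where does the step end?

A: The path closes with a -63.4 kcal/mol reaction energy at ωB97M-V/def2-TZVP//B3LYP-D3(BJ)/def2-SVP in the gas phase, in electronic energy, between the minima at the two ends of the path.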